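`c1ccc([C:2]([CH:5]=[C:7]=[O:6])=[O:1])cc1.COC(=O)[CH:10]=[O:9]>>COC(=O)[C@H:10]1[O:1][C:2](c2ccccc2)=[CH:5][C:7](=[O:6])[O:9]1`

`c1ccc([C:2]([CH:5]=[C:7]=[O:6])=[O:1])cc1.C[CH:10]=[O:9]>>C[C@H:10]1[O:1][C:2](c2ccccc2)=[CH:5][C:7](=[O:6])[O:9]1`

The two reactions shown share their class: either one, taken from left to right as drawn, is a [4+2] cycloaddition of an alpha-oxoketene with a carbonyl compound to a 1,3-dioxin-4-one.

The single change between the two drawings is the group on C10: a methoxycarbonyl group in the methoxycarbonyl member, a methyl group in the methyl member. The left-hand side of each reaction holds the same alpha-oxoketene, in which C2 carries a phenyl group and the ketone oxygen O1, and C5 joins C2 to the ketene carbon C7 with its oxygen O6. Beside it stands the aldehyde, with its carbonyl group between C10 and O9: methyl glyoxylate in the methoxycarbonyl member, acetaldehyde in the methyl member.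

Each right-hand side is one molecule, a six-membered ring that runs through O1, C2, C5, C7, O9 and C10. The phenyl group stands on C2 of this ring, and O6 is a carbonyl oxygen on C7. Two bonds are present on the right-hand side that the left-hand side lacks: O1-C10 and C7-O9, which close the ring. No link between two atoms is gone outright. What is lost is double-bond status: O1-C2, C5-C7 and C10-O9 each drops to a single bond, while C2-C5 rises to a double bond.

On the left-hand side the changed group stands directly on the carbonyl carbon C10. On the right-hand side it stands on that same atom, now the ring carbon between O1 and O9. On both sides, then, it sits on an atom whose bonds change.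

At neither level is a structure relaxed again: reactants and products stand as optimised at B3LYP-D3(BJ)/def2-SVP; a reaction energy is, for both members, the difference between the separate, relaxed molecules of the two sides, left-hand side subtracted from right-hand side; reaction energies are ranked with their signs, the more negative being the lower, and not ranked at 1.0 kcal/mol or less apart; the reaction energies compared are electronic ones, for the gas phase.

The reaction energies at M06-2X/def2-TZVP are -35.3 kcal/mol (the methoxycarbonyl member) and -33.0 kcal/mol (the methyl member), so that the methoxycarbonyl member lies 2.3 kcal/mol lower.

At ωB97M-V/def2-TZVP the reaction energy of the methoxycarbonyl member is -33.5 kcal/mol and that of the methyl member -30.5 kcal/mol; the difference comes to 3.0 kcal/mol, and the lower value belongs to the methoxycarbonyl member.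

The difference, the methyl member's reaction energy less the methoxycarbonyl member's, is what a formal exchange would cost or give: the methyl member's reaction forwards together with the methoxycarbonyl member's backwards.

On going from M06-2X/def2-TZVP to ωB97M-V/def2-TZVP the reaction energy of the methoxycarbonyl member shifts by +1.8 kcal/mol, the one of the methyl member by +2.5 kcal/mol; that takes the difference from +2.3 kcal/mol to +3.0 kcal/mol: a change of 0.7 kcal/mol.

Within the class (828 counted pairs from 470 reactions), a pair's difference changes by a median of 0.3 kcal/mol, against 1.9 kcal/mol for a reaction energy alone, both as sizes; in eight pairs out of ten the change is 0.5 kcal/mol or less; a lower member is named at M06-2X/def2-TZVP in 571 pairs; at ωB97M-V/def2-TZVP that member stays lower in 531, gives way in none, and the call is too close in 40; the pairs counted for the class include this pair.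

If a further pair from the class is to be judged, carry the difference at M06-2X/def2-TZVP over unchanged; eight times out of ten the difference at ωB97M-V/def2-TZVP lies within 0.5 kcal/mol of that; in 531 of the 571 ranked pairs the lower member stays the same; a difference changes by 0.3 kcal/mol in the median, a reaction energy on its own shifts by 1.9 kcal/mol: at least twice as much; what is measured is the change of level, not the error of either level.

For this pair the rule is off by 0.7 kcal/mol, a miss outside the 0.5 kcal/mol that covers eight pairs in ten; the methoxycarbonyl member stays the lower member, at M06-2X/def2-TZVP and at ωB97M-V/def2-TZVP.

How often such an estimate holds was counted on some computed cases of the class; for further cases it may hold less often.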